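The forecaster had the drawn structures, the list of bonds that change, the method and the medium, and nothing else: no energy, no distance, no bond order. What the drawings show is this. The starting material `C[C:6]1=[C:2](O)[C:7](C)(O)[C:8]1=O` is a four-membered ring made of C6, C2, C7 and C8. C8 is the ring carbonyl carbon, C7 is the saturated carbon that carries a methyl group and a hydroxyl group, C2 carries the other hydroxyl group, and C6 carries a methyl group. The product `CC(=C=O)/C(O)=C(\C)O` is an open chain. With labels the step reads `C[C:6]1=[C:2](O)[C:7](C)(O)[C:8]1=O>>C[C:6](=[C:8]=O)/[C:2](O)=[C:7](\C)O`.

The ring bond C7-C8 breaks. In the drawings C7-C2 rises to a double bond, C2-C6 drops to a single bond, and C8-C6 rises to a double bond, so that C8 ends up as the middle carbon of a ketene unit. All four reacting atoms are the ring atoms themselves.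

From this the forecaster reasoned that the step is a ring opening in which the two ends of the breaking bond rotate in the same sense. It reasoned that the height of the barrier would come from what opening the small ring gives back, set against the cost of partly giving up a carbon-carbon single bond and the ring double bond while the new conjugation is still unfinished. The hydroxyl group on C7 was expected to help by feeding electrons toward that carbon as the bond goes. The methyl group on C7 was expected to add a small push toward opening. The hydroxyl group on C2 was expected to favour opening somewhat as well. The forecaster thought that the gas phase would offer the polar ketene no help from surroundings. For the geometry, the forecaster pictured a breaking bond that would be clearly stretched yet still present, with the new double bonds only partly made. The forecaster concluded that the transition state should lie in the middle of the path.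

Now to the calculation, beginning with the geometry. The ring bond starts out as C7-C8 at 1.58 Å at the reactant end of the path. At the saddle point the calculation gives C7-C8 at 2.10 Å at the transition state, and the forecast of 2.10 Å for C7-C8 is exactly the calculated value and counts as a hit. The saddle point carries a single imaginary frequency of 369i cm-1, and the path has a single stage.

The next question is how the bonding is shared out around the ring at that point. On conventions, the bond orders are of Wiberg's kind, in the IAO basis and the charges are IAO charges, at B3LYP-D3(BJ)/def2-SVP. The calculation gives C7-C8 with a bond order of 0.38 at the transition state and C7-C2 with a bond order of 1.23. The other two ring bonds come out as C2-C6 with a bond order of 1.27 and C8-C6 with a bond order of 1.35. For the breaking bond, C7-C8 has made 59% of its change in bond order. On the place of the saddle point along the path: the blind forecast that the transition state would be central holds: this is a central transition state.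

That leaves the energies. For these, the level is ωB97M-V/def2-TZVP//B3LYP-D3(BJ)/def2-SVP in the gas phase and the energies are given in electronic energy, unless something else is named; a barrier is counted from the minimum at the reactant end of the path. Ring and open chain are separated by a reaction energy of 4.8 kcal/mol in electronic energy between the minima at the two ends of the path at ωB97M-V/def2-TZVP//B3LYP-D3(BJ)/def2-SVP in the gas phase. For the climb the calculation gives a 28.3 kcal/mol barrier in electronic energy above the minimum at the reactant end of the path at ωB97M-V/def2-TZVP//B3LYP-D3(BJ)/def2-SVP in the gas phase. On that height: the blind forecast of 26.0 kcal/mol for the barrier in electronic energy above the minimum at the reactant end of the path at ωB97M-V/def2-TZVP//B3LYP-D3(BJ)/def2-SVP in the gas phase lies 2.3 kcal/mol under the calculated value.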